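Groups on the reacting atoms, as drawn: `Fc1ccccc1[C:9]#[N+:7][S-:2].c1cc([C:3]#[CH:6])co1>>Fc1ccccc1-[c:9]1[n:7][s:2][c:3](-c2ccoc2)[cH:6]1`. The step drawn here, read from left to right, is a 1,3-dipolar cycloaddition of a nitrile sulfide to an alkyne.

The nitrile sulfide carries an ortho-fluorophenyl group on C9, an aryl ring with fluorine on the ring carbon next to the one holding C9. C9 has a triple bond to N7, and N7 has a single bond to S2. S2 is the end of this chain and bears no other group. The formal charges sit as plus on N7 and minus on S2.

The alkyne is a terminal one, with C3-C6 as its triple bond. C3 holds the furan ring, joined through a ring carbon that is not next to the ring oxygen. C6 holds one hydrogen.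

Two bonds form. C9-C6 joins the nitrile carbon to the hydrogen-bearing end of the alkyne, and S2-C3 joins the sulfur to the alkyne carbon holding the furan. Nothing breaks as drawn. C9-N7 is triple on the left and a ring bond on the right, and the same goes for C6-C3. The fluorophenyl ring and the furan ring are spectators as drawn, and no bond inside either one changes.

New in the product is a five-membered ring of three carbons, one nitrogen and one sulfur, with the nitrogen and sulfur adjacent. In it C9 bears the aryl group, C3 bears the furan ring and C6 keeps its hydrogen, so C6 stands between the two substituted carbons. The product is drawn neutral, with no formal charges.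

In this class two molecules meet at the saddle point; level, geometries and harmonic frequencies: B3LYP-D3(BJ)/def2-SVP, gas phase; both barriers count from the separated molecules. Zero-point energy is what a molecule's vibrations keep at absolute zero; a barrier takes in its change from starting point to saddle point. In electronic energy 7.7 kcal/mol, with zero-point energy 8.0 kcal/mol: this reaction's correction comes to +0.3 kcal/mol. In the 337 reactions counted for this class the median correction is +0.5 kcal/mol, four in five from +0.3 kcal/mol to +0.8 kcal/mol. For a further reaction of the class: its electronic barrier plus 0.5 kcal/mol, margin 0.3 kcal/mol: enough in at least four of five counted reactions. 7.7 kcal/mol plus 0.5 kcal/mol makes 8.2 kcal/mol; computed: 8.0 kcal/mol; the gap, 0.2 kcal/mol, lies inside the margin.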